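`CC[O:3][C@:4]1(CC(C)(C)C)[N:9]=[N:1]1`

Exam question: which of the bonds C4-N9, C4-N1 and N9-N1 have to be made or broken in `CC[O:3][C@:4]1(CC(C)(C)C)[N:9]=[N:1]1>>CC[O:3][C:4]CC(C)(C)C.[N:9]#[N:1]`, and what stands on each side of the step?

As drawn, from left to right, this step is a loss of dinitrogen from a diazirine to a carbene.

C4-N9 and C4-N1 break. No bond forms between atoms that stand apart in the reactant. N9-N1 is drawn double in the reactant and triple in the product. No atom on either side carries a formal charge. One molecule stands on the left and two stand on the right. The reactant `CC[O:3][C:4]1(CC(C)(C)C)[N:9]=[N:1]1` contains a three-membered ring of one carbon and two nitrogen atoms. C4 is the ring carbon, and it carries four bonds: one each to N9 and N1, one to O3 and one to a methylene carbon. O3 carries an ethyl group, and the methylene carbon carries a tert-butyl group. On the product side, `CC[O:3][C:4]CC(C)(C)C` is the carbene, in which C4 is bonded to two atoms, O3 and the methylene carbon. The second product, `[N:9]#[N:1]`, is dinitrogen, and its two atoms are N9 and N1.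

Only the level of the energy changes: the geometries are those of B3LYP-D3(BJ)/def2-SVP; a reaction energy is the difference between the separate, relaxed molecules of the two sides; electronic energies in the gas phase are used throughout. For this step the calculation gives a reaction energy of -0.2 kcal/mol at M06-2X/def2-TZVP and of -2.6 kcal/mol at ωB97M-V/def2-TZVP; the shift is -2.4 kcal/mol. Among the 107 steps counted for this class, shifts run from -2.9 kcal/mol to -1.8 kcal/mol in eight cases of ten, with a median of -2.6 kcal/mol; this step is among those counted and lies inside that span. On a further step of the class, take 2.6 kcal/mol off the value at M06-2X/def2-TZVP, and the result estimates its reaction energy at ωB97M-V/def2-TZVP, usually to within 0.8 kcal/mol (how far the span above reaches from its median); it is the shift's spread that the margin measures: how near either level comes to the true value is another matter. Applied to this step, the rule turns -0.2 kcal/mol into -2.8 kcal/mol (less 2.6 kcal/mol); at ωB97M-V/def2-TZVP the calculation gives -2.6 kcal/mol; the difference, 0.2 kcal/mol, is inside the margin.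

How often such an estimate holds was counted on some computed cases of the class; for further cases it may hold less often.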